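`N#C[C@H:4](CCO)[NH2:5]`

N5-H4 and C4-H4 are the two bonds at issue in `N#C[C@H:4](CCO)[NH2:5]>>N#C[C-:4](CCO)[NH3+:5]`.

Sorted by what happens to the bonds, this step stands with steps that start from one molecule, from two public data sets, recomputed at one level, in which likewise a hydrogen-nitrogen bond forms and a carbon-hydrogen bond breaks.

For the class it counts which bonds change and which of them share an atom, nothing else in the molecule; no member has more than 9 non-hydrogen atoms.

What is the starting molecule? It is a single neutral open-chain molecule with seven non-hydrogen atoms, and it holds a nitrile, a primary amine and a primary alcohol. Its carbon chain runs from the cyano carbon through C4 and two methylene groups to the hydroxyl group.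

What sits at the reacting atoms? C4 is a stereocentre as drawn, with four different substituents: the cyano group, the hydroxyethyl chain, N5 and H4. H4 is the only hydrogen on C4. N5 is bonded to C4 and two hydrogens, and it has a lone pair and no formal charge.

How do the reacting atoms stand to each other? C4 and N5 are directly bonded neighbours, and H4 is the atom shared by the two changing bonds. C4-H4 breaks and N5-H4 forms in the same step, within one molecule.

What is new in the product? The new bond is N5-H4. N5 now bears three hydrogens and a formal positive charge, and C4 bears three substituents, no hydrogen and a formal negative charge. The two formal charges stand on neighbouring atoms, and the molecule as a whole is neutral.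

One level throughout, B3LYP-D3(BJ)/def2-SVP, geometries and harmonic frequencies included; 298.15 K, an ideal gas at 1 atm; in this class one molecule passes through the saddle point; each barrier is taken from the minimum at the reactant end of the path.

To the electronic barrier are added the changes in zero-point energy and thermal enthalpy and the entropy term, which is minus the temperature times the change in entropy.

In free energy the barrier of this step reads 69.0 kcal/mol, in electronic energy 74.1 kcal/mol: they differ by the correction, -5.1 kcal/mol.

By itself the entropy term is -1.1 kcal/mol: on one molecule's way to the saddle point, translation and nearly all rotation stay as they were.

In the 197 steps counted for this class the median correction is -3.7 kcal/mol, four in five from -4.4 kcal/mol to -3.0 kcal/mol; this step's correction lies under that range.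

To estimate a further step of this class, take 3.7 kcal/mol off its electronic barrier and expect to be within 0.7 kcal/mol, as for at least four in five counted steps.

Here: 74.1 kcal/mol less 3.7 kcal/mol leaves 70.4 kcal/mol, against 69.0 kcal/mol computed: 1.4 kcal/mol apart, outside the margin.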